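The question: how high is the barrier of the step `COC(=O)[N:9]=[N+:5]=[N-:3].O=C(C(F)(F)F)[CH:4]=[CH2:7]>>COC(=O)[N:9]1[N:5]=[N:3][C@H:4](C(=O)C(F)(F)F)[CH2:7]1`, how long are its two new bonds at the transition state, and what does that transition state look like?

The forecaster could see the two structures, the bonds that change, the level, the medium and what was asked, but it could see no number of the calculation.

As drawn, from left to right, this step is a 1,3-dipolar cycloaddition of an azide to an alkene.

Partner A is `COC(=O)[N:9]=[N+:5]=[N-:3]`, which bears N3, N5 and N9, and partner B is `[CH2:7]=[CH:4]C(=O)C(F)(F)F`, which bears C4 and C7. In partner A the methoxycarbonyl group stands on N9, the three nitrogens N9, N5 and N3 form a chain, and N3 is the free end of that chain. In partner B the trifluoroacetyl group stands on C4, and C7 is the methylene end of the double bond C7-C4. Two bonds form: N9-C7 and N3-C4. They close a ring of five atoms, N9, N5, N3, C4 and C7, and in the product N5 and N3 are joined by a double bond. C7-C4 drops to a single bond, and N9-N5 drops to a single bond. The path taken here is the s-cis one: the oxygen of the non-reacting carbonyl group on C4 lies on the same side of its bond to C4 as the double bond C7-C4.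

From these structures the forecaster reasoned that both partners carried electron-withdrawing groups. The methoxycarbonyl group was thought to lower the frontier orbitals of the azide. The trifluoroacetyl group was thought to do the same for the alkene. The forecaster concluded that the two partners would be mismatched, with neither a good donor. That mismatch should push the barrier up. The forecaster reasoned that C7 would be the site most depleted of electron density by the conjugated ketone. One would then expect N9-C7 to be the shorter contact at the transition state. N3-C4 should be the longer contact, at the more substituted carbon with the trifluoroacetyl group on it. The forecaster judged that both new bonds would still stand distant from their final lengths. The forecaster concluded that the transition state would be central.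

Now the calculation. Unless something else is named, barriers are counted from the separated molecules and given in electronic energy, in the gas phase, at ωB97M-V/def2-TZVP//B3LYP-D3(BJ)/def2-SVP. How high does the step climb? On the geometries optimised at B3LYP-D3(BJ)/def2-SVP, the saddle point's and those of the minima on both sides, the barrier in electronic energy above the separated molecules in the gas phase comes to 9.3 kcal/mol at B3LYP-D3(BJ)/def2-SVP, 13.9 kcal/mol at B3LYP-D3(BJ)/def2-TZVP, 12.9 kcal/mol at PBE0-D3(BJ)/def2-TZVP, 15.3 kcal/mol at ωB97X-D/6-311+G(d,p) and 16.3 kcal/mol at ωB97M-V/def2-TZVP. The blind forecast of 26.0 kcal/mol for the barrier in electronic energy above the separated molecules at ωB97M-V/def2-TZVP//B3LYP-D3(BJ)/def2-SVP in the gas phase was 9.7 kcal/mol too high.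

Beyond the barrier lies the closed ring, with a -26.4 kcal/mol reaction energy at ωB97M-V/def2-TZVP//B3LYP-D3(BJ)/def2-SVP in the gas phase, in electronic energy, between the separate, relaxed molecules of the two sides.

The gas phase can be exchanged for a continuum medium, and each of two media comes with two models. Acetonitrile is one medium: the barrier, counted from the separated molecules, moves by 0.5 kcal/mol on the way from the gas phase into a conductor-like polarizable continuum model of acetonitrile, at B3LYP-D3(BJ)/def2-SVP, in electronic energy: the two values count as about the same; in the other model, the barrier, counted from the separated molecules, falls by 1.1 kcal/mol on the way from the gas phase into the SMD (solvation model based on density) continuum model of acetonitrile, at B3LYP-D3(BJ)/def2-SVP, in electronic energy. Toluene is the other medium: the barrier, counted from the separated molecules, moves by 0.4 kcal/mol on the way from the gas phase into a conductor-like polarizable continuum model of toluene, at B3LYP-D3(BJ)/def2-SVP, in electronic energy: the two values count as about the same; in its other model, the barrier, counted from the separated molecules, falls by 1.2 kcal/mol on the way from the gas phase into the SMD (solvation model based on density) continuum model of toluene, at B3LYP-D3(BJ)/def2-SVP, in electronic energy.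

What does the saddle point look like? The optimised structure has N9-C7 measuring 2.01 Å at the transition state. The forecast of 2.10 Å for N9-C7 was 0.09 Å too long, which counts as a hit. On the other side of the ring the saddle point has N3-C4 measuring 2.33 Å. The forecast of 2.35 Å for N3-C4 was 0.02 Å too long, which counts as a hit. For scale, the closed ring has N9-C7 measuring 1.47 Å at the product end of the path and N3-C4 measuring 1.51 Å.

Bond orders give a second view of the same geometry. The bond orders are of Wiberg's kind, in the IAO basis and the charges are IAO charges, at B3LYP-D3(BJ)/def2-SVP. The new bonds show N9-C7 with a bond order of 0.40 at the transition state and N3-C4 with a bond order of 0.27. The bonds of the old framework show C7-C4 with a bond order of 1.47, N9-N5 with a bond order of 1.36 and N5-N3 with a bond order of 2.21.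

How much charge crosses between the partners? Partner A has given up 0.04 e of charge at the transition state, and partner B has taken up 0.04 e of charge at the transition state.

What does it cost to bring the partners into this geometry? The electronic distortion energy of partner B at B3LYP-D3(BJ)/def2-SVP in the gas phase, 5.8 kcal/mol, is smaller than that of partner A, 18.7 kcal/mol. The contact itself comes to an electronic interaction energy of -15.3 kcal/mol between the two distorted partners at the transition state at B3LYP-D3(BJ)/def2-SVP in the gas phase.

Last, the look of the transition state. Along the path the bonds change in one stage. The two new bonds can be placed on the way from reactants to product. N9-C7 has covered 42% of the way to its product bond order at the transition state, and N3-C4 has covered 28% of the way to its product bond order. On average the two forming bonds stand at 35% of their change in bond order. The blind forecast that the transition state would be central does not hold: this is an early transition state.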